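Both reactions start from the dipole `[CH2:2]=[N+:6]([CH2-:1])C`, with a methyl group on N6 and bare methylene ends at C1 and C2. The propyl member is drawn as `C[N+:6](=[CH2:2])[CH2-:1].CCC/[CH:9]=[CH:8]\C>>CCC[C@@H:9]1[CH2:1][N:6](C)[CH2:2][C@@H:8]1C`. Its alkene carries a methyl group on C8 and a propyl chain on C9, the two cis to each other. The cyclobutyl member replaces that chain with a cyclobutyl ring, in the alkene `C/[CH:8]=[CH:9]\C1CCC1`, and all else stays as drawn. Two bonds form, C2-C8 and C1-C9, and they close a ring of five atoms. C8-C9 drops to a single bond, and C2-N6 drops to a single bond. The varied group stands directly on C9, an atom that gains a bond.

What should a change at that position do? From the structures, one would expect the electronic effect of either group to be slight. The forecaster reasoned that branching next to C9 would matter for the barrier. The forecaster argued that a propyl chain could swing its far atoms away from the forming bonds. The cyclobutyl group would bring branching right to the point of contact, and its rigid ring could not uncoil. The forecaster expected the propyl member to have the lower barrier, and it guessed a definite gap between the two.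

Energies are given in electronic energy at ωB97M-V/def2-TZVP//B3LYP-D3(BJ)/def2-SVP in the gas phase and a barrier is counted from the separated molecules, unless something else is named. The members are compared by their endo transition states, and the exo ones are left out. The blind forecast that the propyl member would have the lower barrier does not hold: the barrier in electronic energy above the separated molecules at ωB97M-V/def2-TZVP//B3LYP-D3(BJ)/def2-SVP in the gas phase for the propyl member, 2.7 kcal/mol, is higher than that for the cyclobutyl member, 1.4 kcal/mol. On the size of the gap, the blind forecast of 1.2 kcal/mol for the gap by which the propyl member would lie below the other, both barriers taken in electronic energy above the separated molecules at ωB97M-V/def2-TZVP//B3LYP-D3(BJ)/def2-SVP in the gas phase, came out 2.5 kcal/mol too large. In the calculation, the barrier in electronic energy above the separated molecules at ωB97M-V/def2-TZVP//B3LYP-D3(BJ)/def2-SVP in the gas phase of the propyl member lies 1.3 kcal/mol above that of the cyclobutyl member.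

What do the two transition states look like? The varied group stands on C9, and the bond to ask about next is C1-C9, with its partner C2-C8 beside it. Bond orders are Wiberg bond orders in the IAO basis and charges are IAO charges, at B3LYP-D3(BJ)/def2-SVP. At the transition state of the propyl member, C2-C8 and C1-C9 are about equally far along, and at the transition state of the cyclobutyl member, C2-C8 and C1-C9 are about equally far along. Across the reacting atoms, the two members are about the same in the share of its change in bond order that C2-C8 has made, the share of its change in bond order that C1-C9 has made, the charge on C2, the charge on C1, the charge on C8 and the charge on C9, all at the transition state.

And how far along the path does each one stand? The transition state is early in both members.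

Where does the step end, once the ring has closed? As computed, the reaction energy in electronic energy between the separate, relaxed molecules of the two sides at ωB97M-V/def2-TZVP//B3LYP-D3(BJ)/def2-SVP in the gas phase for the cyclobutyl member, -72.6 kcal/mol, and that for the propyl member, -72.0 kcal/mol, are about the same.

How do the barriers look at the level used for the geometries? The barrier in electronic energy above the separated molecules at B3LYP-D3(BJ)/def2-SVP in the gas phase for the cyclobutyl member, -2.1 kcal/mol, is lower than that for the propyl member, -0.6 kcal/mol.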